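We start with what sits on the reacting atoms in `c1ccc(-[c:6]2nc[cH:3][n:4][n:7]2)cc1.C[C:9]#[C:8]Br>>C[c:9]1[cH:3]cn[c:6](-c2ccccc2)[c:8]1Br.[N:4]#[N:7]`: C6 carries a phenyl group, C3 carries only a hydrogen, and in the alkyne C9 bears a methyl group and C8 a bromine. The ring has six atoms, with N4 and N7 side by side in it, N7 joined to C6 and N4 joined to C3. Two bonds must form, C6-C8 and C3-C9, and two must break, C6-N7 and N4-C3. N4 and N7 leave as dinitrogen, and what remains is `C[c:9]1[cH:3]cn[c:6](-c2ccccc2)[c:8]1Br`, with bromine on C8 and the methyl group on C9.

The step drawn here, read from left to right, is a Diels-Alder reaction of a triazine or pyridazine with an alkyne in which dinitrogen leaves in the same kinetic step.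

From the saddle point the path followed at this level leads down to the aromatic ring and N2 and passes the bicyclic adduct's geometry without stopping at a minimum.

Let us now put up the reasoning of a forecaster who saw only the structures. The forecaster judged the barrier from the alkyne and the ring. It reasoned that the methyl group would activate the alkyne only mildly and that bromine would deactivate it; it reasoned that the ring would have to distort from planarity. The forecaster reasoned that the ring bonds to nitrogen would stretch only once both new carbon-carbon bonds existed. It expected N4-C3 to break on the downhill side of the transition state, after C3-C9 had changed. It pictured one transition state with a second stage of nitrogen loss behind it and no second barrier. The forecaster expected an early transition state because it assigned that saddle point to the bond-making part of a very exothermic overall change.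

We turn to the calculation. The level is B3LYP-D3(BJ)/def2-SVP in the gas phase and the energies are given in electronic energy, unless something else is named; a barrier is counted from the complex of the two partners. By bond order is meant the Wiberg bond order in the IAO basis, by charge the IAO charge.

How high is the climb? The calculation finds a 31.1 kcal/mol barrier in electronic energy above the complex of the two partners at ωB97M-V/def2-TZVP//B3LYP-D3(BJ)/def2-SVP in the gas phase and a 29.0 kcal/mol barrier in electronic energy above the complex of the two partners at B3LYP-D3(BJ)/def2-SVP in the gas phase. The blind forecast of 28.0 kcal/mol for the barrier in electronic energy above the complex of the two partners at B3LYP-D3(BJ)/def2-SVP in the gas phase was 1.0 kcal/mol too low, which counts as a hit.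

Where on the way does the saddle point lie? The transition state comes at 15% of the stretch of the path in which the bonds change. On its position: the blind forecast that the transition state would be early holds: judged by how far the bond changes have come at the transition state, 19% on average (under 40% early, over 60% late), the transition state is early; the per cent of the stretch says where it lies on the way, which is another measure.

C3-C9 is the bond to watch here: at 24% of the stretch of the path in which the bonds change the electronic energy at B3LYP-D3(BJ)/def2-SVP in the gas phase is 21.7 kcal/mol above the complex of the two partners, with C6-C8 at 2.16 Å (bond order 0.49), C3-C9 at 1.83 Å (0.69), C6-N7 at 1.42 Å (1.09), N4-C3 at 1.44 Å (1.07).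

Do C3-C9 and N4-C3 change one after the other? The blind forecast that C3-C9 would change before N4-C3 along the path holds: along the path N4-C3 lags behind C3-C9. C3-C9 reaches half of its change at 25% of the stretch of the path in which the bonds change, and N4-C3 reaches half of its change at 69% of that stretch. Along the path N4-C3 and C6-N7 change together.

Now turn to N4-C3 and C6-N7: at 74% of the stretch of the path in which the bonds change the electronic energy at B3LYP-D3(BJ)/def2-SVP in the gas phase is 23.1 kcal/mol below the complex of the two partners, with C6-C8 at 1.48 Å (bond order 1.08), C3-C9 at 1.47 Å (1.10), C6-N7 at 1.80 Å (0.55), N4-C3 at 1.78 Å (0.58). At 74% of that stretch the path is not yet at its end: the energy there lies 68.7 kcal/mol above the minimum at the product end of the path. Overall the calculation gives a reaction energy of -91.8 kcal/mol in electronic energy between the minima at the two ends of the path at B3LYP-D3(BJ)/def2-SVP in the gas phase.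

What shape does the path take? The blind forecast that the path would run in two stages holds: the path runs in two stages through a single transition state, with no minimum between them.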